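`C[B:9](C)[C@H:6]1[CH:1]=[CH:8][CH:4]=[C:7]1C1CC1>>C[B:9](C)[C@@H:1]1[CH:6]=[C:7](C2CC2)[CH:4]=[CH:8]1`

`C[B:9](C)[C@H:6]1[CH:1]=[CH:8][CH:4]=[C:7]1c1ccc(F)cc1>>C[B:9](C)[C@@H:1]1[CH:6]=[C:7](c2ccc(F)cc2)[CH:4]=[CH:8]1`

The pair shown is made of two reactions of a single class: from left to right as drawn, a [1,5]-sigmatropic shift of a boryl group around a cyclopentadiene ring each time.

Both reactions share one framework: a five-membered ring of the carbon atoms C1, C8, C4, C7 and C6, and a boron atom, B9, that carries two methyl groups. The left-hand side of each reaction is a cyclopentadiene ring with B9 on C6, the saturated ring carbon. The right-hand side is a cyclopentadiene ring with B9 on C1, which is now the saturated ring carbon. The right-hand side thus has a bond that the left-hand side lacks: B9-C1 forms. B9-C6 breaks. Within the ring, C6-C7 rises to a double bond and C8-C4 rises to a double bond. C1-C8 drops to a single bond and C4-C7 drops to a single bond. All of this is common to the two members.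

The one group that is changed stands on C7 on both sides. In the cyclopropyl member it is a cyclopropyl ring, attached through one of its three carbons. In the 4-fluorophenyl member it is a phenyl ring, with fluorine on the ring carbon opposite the point of attachment. C7 is itself an atom whose ring bonds change. On the left-hand side, C7 is also next to C6, the carbon that carries B9. On the right-hand side, C6 stands between C7 and C1, the carbon that carries B9 there.

At neither level is a structure relaxed again: reactants and products stand as optimised at B3LYP-D3(BJ)/def2-SVP; only the level changes; the reaction energies stay electronic and in the gas phase; either member's reaction energy is a difference between the reactant and the product, each at its lowest located minimum: right-hand side less left-hand side; which member has the lower, that is the more negative, reaction energy is said only for differences above 1.0 kcal/mol. At B3LYP-D3(BJ)/def2-SVP, 1.1 kcal/mol is computed as the reaction energy of the cyclopropyl member, 2.3 kcal/mol as that of the 4-fluorophenyl member: the cyclopropyl member is lower in reaction energy by 1.2 kcal/mol. The cyclopropyl member's reaction energy at B3LYP-D3(BJ)/def2-TZVP amounts to 0.8 kcal/mol, the 4-fluorophenyl member's to 2.0 kcal/mol; the cyclopropyl member's reaction energy is the lower of the two, by 1.2 kcal/mol. The 4-fluorophenyl member's reaction energy less the cyclopropyl member's equals the energy of an exchange on paper, in which the 4-fluorophenyl member's reaction runs forwards and the cyclopropyl member's backwards. From B3LYP-D3(BJ)/def2-SVP to B3LYP-D3(BJ)/def2-TZVP, -0.3 kcal/mol is the shift of the cyclopropyl member's reaction energy and -0.3 kcal/mol that of the 4-fluorophenyl member's: the difference stays at +1.2 kcal/mol, the same to the tenth. Within the class (71 counted pairs from 53 reactions), signs aside, the median is 0.3 kcal/mol for a reaction energy's shift and 0.2 kcal/mol for a difference's change, and 0.6 kcal/mol bounds the change in eight pairs out of ten; a lower member can be named at B3LYP-D3(BJ)/def2-SVP in 49 pairs: at B3LYP-D3(BJ)/def2-TZVP the same member is lower in 46, the other in none, and the call is too close in 3; this pair is part of that count. In the case of one more pair from this class, take the difference at B3LYP-D3(BJ)/def2-TZVP to be its value at B3LYP-D3(BJ)/def2-SVP: within 0.6 kcal/mol of that value eight times out of ten; the ranking is kept in 46 of 49 ranked pairs; for a single reaction energy the median shift is 0.3 kcal/mol, above the difference's 0.2 kcal/mol yet under two times that; the counts compare one setting with the other and give no verdict on either level. The rule holds exactly here: the difference is the same to the tenth at both settings; at B3LYP-D3(BJ)/def2-SVP as at B3LYP-D3(BJ)/def2-TZVP, the lower reaction energy belongs to the cyclopropyl member.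

How often such an estimate holds was counted on some computed cases of the class; for further cases it may hold less often.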